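Let us start with what is on the board: `COC[C@@H:9]1[CH2:6][C:5](=O)[CH2:2]1>>COC[CH:9]=[CH2:2].O=[C:5]=[CH2:6]`. The ring has four atoms. C5 carries the carbonyl oxygen, and its two ring neighbours, C2 and C6, are methylene carbons. C9 is bonded to both C2 and C6 and bears the methoxymethyl group. Reading across the arrow, we see that C6-C9 breaks and C2-C5 breaks in the same step. C6-C5 rises to a double bond in the ketene `C=C=O`, and C9-C2 rises to a double bond in the alkene `C=CCOC`.

As drawn, from left to right, this step is a [2+2] cycloreversion of a cyclobutanone to a ketene and an alkene.

Before any numbers, we take up what a forecaster reasoned from the structures alone. The forecaster reasoned that a fully synchronous suprafacial opening would be formally forbidden. It expected the geometry to twist into an antarafacial or highly asynchronous arrangement. The forecaster argued that the carbonyl would help by letting C5 accept electron density during the lengthening of C2-C5. The saddle point should keep partial diradical character, and the fragmentation should stay costly. The forecaster assumed that the methoxymethyl group at C9 would ease the barrier only slightly as a weak donor. For the overall energy, the forecaster reasoned that opening the ring and making two pi bonds would partly repay the two broken sigma bonds. It thought that ketene would be a relatively high-energy product. The products should therefore lie above the reactant.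

How high is the saddle point, and which number do we call the barrier? We need a convention. What follows is electronic energy at ωB97M-V/def2-TZVP on geometries from B3LYP-D3(BJ)/def2-SVP in the gas phase wherever nothing else is named, with each barrier counted from the reactant at its lowest located minimum. The calculation gives a barrier in electronic energy above the reactant at its lowest located minimum at ωB97M-V/def2-TZVP//B3LYP-D3(BJ)/def2-SVP in the gas phase that comes to 53.0 kcal/mol. On this height, the blind forecast of 60.0 kcal/mol for the barrier in electronic energy above the reactant at its lowest located minimum at ωB97M-V/def2-TZVP//B3LYP-D3(BJ)/def2-SVP in the gas phase was 7.0 kcal/mol too high.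

Zero-point energy is the vibrational energy that a molecule retains even in its lowest vibrational state. The same saddle point then carries a barrier in electronic energy with zero-point energy above the reactant at its lowest located minimum at ωB97M-V/def2-TZVP//B3LYP-D3(BJ)/def2-SVP in the gas phase that comes to 50.8 kcal/mol. Next on the board stands a barrier in enthalpy above the reactant at its lowest located minimum at ωB97M-V/def2-TZVP//B3LYP-D3(BJ)/def2-SVP in the gas phase that comes to 50.9 kcal/mol. Moving on to free energy, we write down a barrier in free energy (harmonic, 1 atm) above the reactant at its lowest located minimum at ωB97M-V/def2-TZVP//B3LYP-D3(BJ)/def2-SVP in the gas phase that comes to 51.1 kcal/mol. The other standard state brings a barrier in free energy (harmonic, 1 M) above the reactant at its lowest located minimum at ωB97M-V/def2-TZVP//B3LYP-D3(BJ)/def2-SVP in the gas phase that comes to 51.1 kcal/mol. Treating the low modes differently leaves us with a barrier in free energy (low modes after Grimme, 1 atm) above the reactant at its lowest located minimum at ωB97M-V/def2-TZVP//B3LYP-D3(BJ)/def2-SVP in the gas phase that comes to 50.9 kcal/mol. With that treatment at the other standard state, we arrive at a barrier in free energy (low modes after Grimme, 1 M) above the reactant at its lowest located minimum at ωB97M-V/def2-TZVP//B3LYP-D3(BJ)/def2-SVP in the gas phase that comes to 50.9 kcal/mol.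

The step leads to a reaction energy of 23.4 kcal/mol in electronic energy between the minima at the two ends of the path at ωB97M-V/def2-TZVP//B3LYP-D3(BJ)/def2-SVP in the gas phase. We also record a reaction energy of 22.7 kcal/mol in electronic energy between the minima at the two ends of the path at B3LYP-D3(BJ)/def2-SVP in the gas phase. Finally we have a reaction energy of 27.9 kcal/mol in electronic energy between the separate, relaxed molecules of the two sides at ωB97M-V/def2-TZVP//B3LYP-D3(BJ)/def2-SVP in the gas phase. The blind forecast of 22.0 kcal/mol for the reaction energy in electronic energy between the separate, relaxed molecules of the two sides at ωB97M-V/def2-TZVP//B3LYP-D3(BJ)/def2-SVP in the gas phase was 5.9 kcal/mol too low.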